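What exactly happens in this step, `COC(=O)[CH:1]=[N+:5]=[N-:8].C/[N:2]=[CH:7]/CCC#N>>COC(=O)[C@@H:1]1[N:5]=[N:8][N:2](C)[C@H:7]1CCC#N`, and what can I read off the drawing?

Begin with the groups at the reacting atoms. The left side holds two molecules. The diazo compound carries a methyl ester group and one hydrogen on C1; C1 is doubly bonded to N5, and N5 is doubly bonded to the end nitrogen N8, with a formal positive charge on N5 and a formal negative charge on N8. The imine carries a methyl group on N2, and N2 is doubly bonded to C7, which bears one hydrogen and a chain of two methylene groups ending in a cyano group.

The step drawn here, read from left to right, is a 1,3-dipolar cycloaddition of a diazo compound to an imine.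

The right side holds one molecule, `COC(=O)[C@@H:1]1[N:5]=[N:8][N:2](C)[C@H:7]1CCC#N`. Its ring has five atoms, two carbons and three nitrogens, in the order C1, N5, N8, N2, C7. Two bonds are new: C1-C7 forms between the two carbons, and N8-N2 forms between the end nitrogen and the imine nitrogen. The C1-N5 double bond drops to a single bond, and the C7-N2 double bond drops to a single bond. The ring holds a double bond between N5 and N8, and the formal charges are gone. C1 and C7 are each drawn with a defined configuration.

The energies are electronic, in the gas phase; each reaction energy is taken between the separate, relaxed molecules of the two sides; both levels are run on one set of geometries, from B3LYP-D3(BJ)/def2-SVP.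

This step's reaction energy reads -19.5 kcal/mol at M06-2X/def2-TZVP and -23.4 kcal/mol at ωB97M-V/def2-TZVP: the reaction energy shifts by -3.9 kcal/mol.

Over 68 counted steps of this class, the same change of level shifts the reaction energy by -3.7 kcal/mol in the median, by -4.2 kcal/mol to -2.9 kcal/mol in eight of ten; this step is among those counted and lies inside that span.

For a further step in this class, its reaction energy at M06-2X/def2-TZVP less 3.7 kcal/mol stands for the one at ωB97M-V/def2-TZVP, allowing 0.8 kcal/mol (how far that span reaches from its median); such a margin covers the move from one level to the other and says nothing of the error left at the second.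

On this step: -19.5 kcal/mol less 3.7 kcal/mol gives -23.2 kcal/mol; the value computed at ωB97M-V/def2-TZVP is -23.4 kcal/mol; the two values lie 0.2 kcal/mol apart, inside the margin.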